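`O=[S:8]1(=O)[CH2:5][C:2](F)=[CH:3][C@@H:6]1c1ccccc1>>O=[S:8]=O.F[C:2](=[CH2:5])/[CH:3]=[CH:6]/c1ccccc1`

`O=[S:8]1(=O)[CH2:5][C:2](C(F)F)=[CH:3][C@@H:6]1c1ccccc1>>O=[S:8]=O.FC(F)[C:2](=[CH2:5])/[CH:3]=[CH:6]/c1ccccc1`

Read from left to right, both reactions drawn here are of one class: each is a cheletropic loss of sulfur dioxide from a 3-sulfolene to a diene.

One swap separates the two structures: C2 carries a fluorine atom in the fluoro member and a difluoromethyl group in the difluoromethyl member. The rest of the two drawings is identical. Each reactant is a five-membered ring sulfone, with the ring atoms running S8, C5, C2, C3, C6 and back to S8. S8 also holds two oxygens. C5 is a methylene, C2 and C3 share the ring double bond, and C6 is a stereocentre bearing one hydrogen and a phenyl ring.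

Bond changes, the same for both members: C5-S8 and C6-S8 break, so the sulfur leaves the ring with its two oxygens. C5-C2 rises to a double bond. C3-C6 rises to a double bond. C2-C3 drops to a single bond.

Position of the changed group: it sits on C2, an atom with no bond to S8, directly next to C5, which breaks its bond to S8. The bonds from C2 to C5 and to C3 both change order. The phenyl ring stays on C6, the other carbon that breaks away from S8.

The products are sulfur dioxide and an open-chain diene, with the phenyl ring on C6, the double bond between C3 and C6 drawn trans, the changed group on C2, and C5 as a terminal methylene.

No structure is optimised anew in the solvent model: the geometries are the gas-phase ones; the kind of energy and the level stay the same throughout: electronic energy, at B3LYP-D3(BJ)/def2-SVP; both members' barriers are counted from the reactant at its lowest located minimum; gaps of 1.0 kcal/mol or less are left uncalled.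

In the gas phase the barrier is 14.6 kcal/mol for the fluoro member and 15.3 kcal/mol for the difluoromethyl member: the two lie 0.7 kcal/mol apart, too close to call.

For the fluoro member the barrier in a conductor-like polarizable continuum model of toluene is 14.7 kcal/mol, for the difluoromethyl member it is 15.8 kcal/mol; the gap is 1.1 kcal/mol, and the lower barrier is the fluoro member's.

From the gas phase to the conductor-like model of toluene the fluoro member's barrier moves by +0.1 kcal/mol and the difluoromethyl member's by +0.5 kcal/mol; the difluoromethyl member's barrier less the fluoro member's makes a gap of +0.7 kcal/mol before the change and of +1.1 kcal/mol after, a move of 0.4 kcal/mol.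

With 397 pairs of 293 reactions of this class counted, by size, the median move is 0.6 kcal/mol for a barrier and 0.4 kcal/mol for a gap, and eight gaps of ten move by 0.8 kcal/mol or less; the order that is called in the gas phase, in 225 pairs, stands in the conductor-like model of toluene in 197, is turned round in none and is too close to call in 28; the count takes in this pair too.

For a further pair of this class, the gap in the gas phase stands for the gap in the conductor-like model of toluene, give or take 0.8 kcal/mol in eight cases of ten; a barrier by itself moves by 0.6 kcal/mol in the median, more than a gap (0.4 kcal/mol) but less than twice as far; none of these numbers says how accurate the continuum model is.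

The gap of this pair moves by 0.4 kcal/mol, which lies within the 0.8 kcal/mol that covers eight cases of ten; the order of the two is too close to call in the gas phase and called in the conductor-like model of toluene, with the fluoro member the lower.

How often such an estimate holds was counted on some computed cases of the class; for further cases it may hold less often.

Outside that comparison, on the same geometries, the more reliable ωB97M-V/def2-TZVP gives gas-phase barriers of 28.0 kcal/mol for the fluoro member and 29.2 kcal/mol for the difluoromethyl member.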